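In the alpha-oxoketene `CC(=O)[C:5]([C:8](C)=[O:1])=[C:6]=[O:4]`, C5 carries two acetyl groups and is doubly bonded to the ketene carbon C6, which bears O4; C8 and O1 are the carbonyl carbon and oxygen of one of these acetyl groups, and a methyl group sits on C8. The partner `C1C[C:2](=[O:10])C1` is cyclobutanone: its carbonyl carbon C2 is a member of the four-membered ring and carries O10. The product side is the single molecule `CC(=O)[C:5]1=[C:8](C)[O:1][C:2]2(CCC2)[O:10][C:6]1=[O:4]`. As drawn, from left to right, this step is a [4+2] cycloaddition of an alpha-oxoketene with a carbonyl compound to a 1,3-dioxin-4-one. Two new bonds are drawn, O1-C2 and C6-O10, and no bond breaks. They close a six-membered ring of C5, C8, O1, C2, O10 and C6. C2-O10 drops to a single bond, as do O1-C8 and C5-C6, and C8-C5 rises to a double bond. Both ring oxygens, O1 and O10, are bonded to C2, which is the spiro centre shared by the new ring and the four-membered ring. In the product, C6 bears O4 as the carbonyl oxygen of a lactone unit within the new ring. The energies are electronic, in the gas phase; by reaction energy is meant the difference between the separate, relaxed molecules of the two sides; one set of geometries, optimised at B3LYP-D3(BJ)/def2-SVP, serves both levels. The reaction energy of this step is -23.1 kcal/mol at B3LYP/def2-SVP, -30.0 kcal/mol at B3LYP-D3(BJ)/def2-SVP: a shift of -6.9 kcal/mol. Among the 473 steps counted for this class, the same change of level shifts the reaction energy by -6.1 kcal/mol in the median, by -7.6 kcal/mol to -4.3 kcal/mol in eight of ten; this step, one of those counted, lies inside that span. On a further step of the class, take 6.1 kcal/mol off its reaction energy at B3LYP/def2-SVP to estimate the one at B3LYP-D3(BJ)/def2-SVP, give or take 1.8 kcal/mol, as far as that span reaches from the median; the margin is on the shift between the two levels alone, not on how accurate either level is. On this step: -23.1 kcal/mol less 6.1 kcal/mol gives -29.2 kcal/mol, where B3LYP-D3(BJ)/def2-SVP gives -30.0 kcal/mol; the difference, 0.8 kcal/mol, is inside the margin.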